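`N=[C:3]=[N:9][CH2:7]O`

Four atoms make up the ring in which the bonds change at the saddle point: C3, N9, C7 and H7. In the reactant `N=[C:3]=[N:9][CH2:7]O` the central carbon C3 carries a double bond to N9 and another to the terminal nitrogen, and N9 is bonded to C7, the carbon that holds the hydroxyl group and H7.

What has to happen on the way to `[H]/N=[C:3]1/[NH:9][CH:7]1O`? The bond C7-H7 breaks, and N9-H7 forms, so the hydrogen passes from carbon to the neighbouring nitrogen. The bond C7-C3 forms as well. In the product as drawn, C3, N9 and C7 are joined into a ring of three atoms, and the double bond N9-C3 drops to a single bond, while the terminal nitrogen stays doubly bonded to C3 outside that ring.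

At which level were the structures found, and how are the energies counted? The saddle point and the minima on both sides of it were optimised at B3LYP-D3(BJ)/def2-SVP, and every other level enters as a single point on those structures. As for the convention, barriers are counted from the minimum at the reactant end of the path; unless something else is named they are given in electronic energy, in the gas phase, at B3LYP-D3(BJ)/def2-SVP.

How high is the climb, and what does each level make of it? On this path, keeping the structures of the saddle point and of the minima on both sides as B3LYP-D3(BJ)/def2-SVP gave them, the barrier in electronic energy above the minimum at the reactant end of the path in the gas phase is 83.0 kcal/mol at B3LYP-D3(BJ)/def2-SVP, 83.5 kcal/mol at B3LYP/def2-SVP and 79.6 kcal/mol at ωB97M-V/def2-TZVP.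

What separates the two ends of the path? At the geometry's own level the calculation finds a reaction energy in electronic energy between the minima at the two ends of the path at B3LYP-D3(BJ)/def2-SVP in the gas phase that comes to 26.9 kcal/mol. With the dispersion term left off, the same pair of minima shows a reaction energy in electronic energy between the minima at the two ends of the path at B3LYP/def2-SVP//B3LYP-D3(BJ)/def2-SVP in the gas phase that comes to 27.0 kcal/mol. The third level yields a reaction energy in electronic energy between the minima at the two ends of the path at ωB97M-V/def2-TZVP//B3LYP-D3(BJ)/def2-SVP in the gas phase that comes to 24.3 kcal/mol.

How large is each shift of the barrier against the geometry's own level? For the level closest in name, in electronic energy in the gas phase, the change from B3LYP-D3(BJ)/def2-SVP to B3LYP/def2-SVP//B3LYP-D3(BJ)/def2-SVP moves the barrier, counted from the minimum at the reactant end of the path, by 0.5 kcal/mol, which counts as about the same. For the remaining level, in electronic energy in the gas phase, the change from B3LYP-D3(BJ)/def2-SVP to ωB97M-V/def2-TZVP//B3LYP-D3(BJ)/def2-SVP lowers the barrier, counted from the minimum at the reactant end of the path, by 3.4 kcal/mol.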